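Let us put the step on the board and read what sits around the reacting atoms: `CC(=O)/[C:4]([CH-:1][N+:2](C)=[CH2:9])=[C:10](\C)[CH3:5]>>CC(=O)/[C:4](=[CH:1]/[N:2](C)[CH3:9])[C:10](C)=[CH2:5]`. C5 is a methyl carbon on C10, and C10 carries a second methyl group. C10 is double-bonded to C4, and C4 bears the acetyl group and C1. C1 has one hydrogen and a formal negative charge. Its neighbour N2 has a formal positive charge, a methyl group and a double bond to the methylene carbon C9. We can trace the chain from C5 through C10, C4, C1 and N2 to C9, and H5 sits on C5 at one end of it.

On the right of the arrow, the former H5 sits on C9, N2 carries two methyl groups, C5 is a methylene end, and the acetyl group is still on C4. As drawn, from left to right, this step is a [1,6] shift of hydrogen from a methyl group, cis to the dipole on the far carbon of the vinyl group, to the methylene end of a vinyl azomethine ylide, giving an N-methyl-1-aminodiene.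

One bond forms, H5-C9, and one breaks, H5-C5. In the drawing, C5-C10 rises to a double bond and C4-C1 rises to a double bond, while C10-C4 drops to a single bond and N2-C9 drops to a single bond.

That leaves us with some open questions. How long are the two bonds to H5 at the saddle point? How far has each come? What charge does H5 carry on its way across? How high is the climb, and where does the step end?

Let us take the geometry to begin with. The saddle point, with a single imaginary frequency of 739i cm-1, has 1.57 Å for H5-C9 and 1.25 Å for H5-C5 at the transition state. The ends of the path carry H5-C5 at 1.12 Å at the reactant end of the path and H5-C9 at 1.10 Å at the product end of the path.

To say how far each bond has come, we need a measure, and by bond order is meant the Wiberg bond order in the IAO basis, by charge the IAO charge, at B3LYP-D3(BJ)/def2-SVP. The calculation finds H5-C5 with a bond order of 0.61 at the transition state and H5-C9 with a bond order of 0.31. On the scale of each bond's own change, H5-C9 stands at 29% of its change in bond order, and H5-C5 stands at 31% of its change in bond order. H5-C5 and H5-C9 are about equally far along at the transition state. On average the two forming and breaking bonds stand at 30% of their change in bond order at the transition state, and the saddle point is early. Along the path the bonds change in one stage.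

Now the migrating atom: we have H5 with a charge of 0.14 e at the reactant end of the path and H5 with a charge of 0.14 e at the transition state.

We can turn to the energy. Here energies are given in electronic energy at ωB97M-V/def2-TZVP//B3LYP-D3(BJ)/def2-SVP in the gas phase and a barrier is counted from the reactant at its lowest located minimum, unless something else is named. The climb to the saddle point comes out as a 7.2 kcal/mol barrier at ωB97M-V/def2-TZVP//B3LYP-D3(BJ)/def2-SVP in the gas phase, in electronic energy, above the reactant at its lowest located minimum. The step ends with a reaction energy of -30.0 kcal/mol at ωB97M-V/def2-TZVP//B3LYP-D3(BJ)/def2-SVP in the gas phase, in electronic energy, between the reactant and the product, each at its lowest located minimum.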